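A: Take the ring of the reacting atoms at the saddle point of `C[S:5][O:6][C@H:2](C(F)(F)F)[C:7]#[CH:3]>>C[S@@:5]([CH:3]=[C:7]=[CH:2]C(F)(F)F)=[O:6]`: five atoms, namely S5, O6, C2, C7 and C3.

B: Walk me round the drawn structures. What is bonded to what on the left?

A: S5 carries a methyl group and is joined to O6. O6 is joined to C2, which bears the trifluoromethyl group and one hydrogen. C2 is joined to C7, and C7 is triple-bonded to the terminal C3. On the right, S5 is bonded to C3 and doubly bonded to O6, and the chain C3, C7, C2 is an allene that ends in the carbon with the trifluoromethyl group.

B: Which bonds change, then?

A: C3-S5 forms and C2-O6 breaks. C3-C7 is triple on the left and double on the right. C7-C2 rises to a double bond. O6-S5 rises to a double bond as well.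

A: The step drawn here, read from left to right, is a [2,3]-sigmatropic rearrangement of a propargylic sulfenate to an allenyl sulfoxide.

B: Where does the geometry come from?

A: The saddle point and the minima on both sides were optimised at B3LYP-D3(BJ)/def2-SVP in gas phase. Every other level here is a single point on those geometries.

B: That leaves the open questions. How high is the barrier at the level of the geometry, what is the reaction energy, and how far do the numbers differ at the other two levels?

A: Energies are given in electronic energy at B3LYP-D3(BJ)/def2-SVP in the gas phase and a barrier is counted from the reactant at its lowest located minimum, unless something else is named. For this rearrangement the calculation gives a barrier of 19.3 kcal/mol at B3LYP-D3(BJ)/def2-SVP in the gas phase, in electronic energy, above the reactant at its lowest located minimum. The step from the sulfenate to the sulfoxide comes with a 4.5 kcal/mol reaction energy at B3LYP-D3(BJ)/def2-SVP in the gas phase, in electronic energy, between the reactant and the product, each at its lowest located minimum.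

B: One basis set after the other, then. What comes out at B3LYP-D3(BJ)/6-31G(d)?

A: On those same geometries the calculation yields a barrier of 17.5 kcal/mol at B3LYP-D3(BJ)/6-31G(d)//B3LYP-D3(BJ)/def2-SVP in the gas phase, in electronic energy, above the reactant at its lowest located minimum. For the same pair of minima there is a 0.8 kcal/mol reaction energy at B3LYP-D3(BJ)/6-31G(d)//B3LYP-D3(BJ)/def2-SVP in the gas phase, in electronic energy, between the reactant and the product, each at its lowest located minimum. With B3LYP-D3(BJ)/def2-SVP as the reference, B3LYP-D3(BJ)/6-31G(d)//B3LYP-D3(BJ)/def2-SVP gives a barrier, counted from the reactant at its lowest located minimum, that is 1.8 kcal/mol lower, in electronic energy in the gas phase.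

B: Now the other functional, on the basis set of the geometry. What does PBE0-D3(BJ)/def2-SVP say of this saddle point?

A: Here the calculation arrives at a barrier of 19.1 kcal/mol at PBE0-D3(BJ)/def2-SVP//B3LYP-D3(BJ)/def2-SVP in the gas phase, in electronic energy, above the reactant at its lowest located minimum. The two minima are separated by a 2.8 kcal/mol reaction energy at PBE0-D3(BJ)/def2-SVP//B3LYP-D3(BJ)/def2-SVP in the gas phase, in electronic energy, between the reactant and the product, each at its lowest located minimum. With B3LYP-D3(BJ)/def2-SVP as the reference, PBE0-D3(BJ)/def2-SVP//B3LYP-D3(BJ)/def2-SVP moves the barrier, counted from the reactant at its lowest located minimum, by no more than 0.2 kcal/mol, in electronic energy in the gas phase: the two values count as about the same. Outside that comparison, ωB97M-V/def2-TZVP, which benchmarks usually find more accurate, gives this step a reaction energy of -5.3 kcal/mol on the same geometries. In electronic energy the step is therefore downhill, not uphill.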